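Let us start with what you can read off the drawing of `[H]/[N:6]=[C:5]([O:9]C)\[CH:7]=[C:4](/C)N`. C5 carries the methoxy oxygen O9 and is doubly bonded to the imine nitrogen N6, which bears one hydrogen. C7 is a carbon with a single hydrogen, and it sits between C5 and C4. C4 carries a methyl group and an amino group.

Now look at the other side of the arrow, `C[O:9][C:4](C)(N)[CH:7]=[C:5]=[NH:6]`. What has moved? The methoxy group. C5-O9 breaks and C4-O9 forms. C4-C7 drops to a single bond and C5-C7 rises to a double bond. C4 ends up with four single bonds: to methyl, to amino, to methoxy and to C7. The reacting atoms C5, C7, C4 and O9 make a ring of four atoms at the transition state.

What would you expect before seeing any number? The forecaster reasoned that a shift of oxygen through a four-atom ring would lack a good orbital pathway, so the barrier should be high. It reasoned that the product would give up the conjugation of the two double bonds and build a cumulated unit, so the step should cost energy and the transition state should be late. On the sequence, the forecaster argued that the amino group would make C4 a poor target for the oxygen lone pair, while N6 could push its lone pair toward C5 and expel the methoxy group. It therefore expected the old bond to oxygen to give way before the new one closes. The forecaster also thought that a free methoxide could not survive without a medium around it, so the path should run in one stage.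

Two conventions before we walk the path. On energies, the level is B3LYP-D3(BJ)/def2-SVP in the gas phase and the energies are given in electronic energy, unless something else is named; a barrier is counted from the minimum at the reactant end of the path. On the bonds, by bond order is meant the Wiberg bond order in the IAO basis.

Now follow O9 and keep your eye on its two distances, the one to C5 and the one to C4. Where does the oxygen stand on the way up? The calculation finds that at 26% of the stretch of the path in which the bonds change the electronic energy at B3LYP-D3(BJ)/def2-SVP in the gas phase is 42.3 kcal/mol above the minimum at the reactant end of the path, with C4-O9 at 2.17 Å (bond order 0.09), C5-O9 at 1.43 Å (0.91).

How high is the top? The calculation gives a barrier of 59.7 kcal/mol in electronic energy above the minimum at the reactant end of the path at B3LYP-D3(BJ)/def2-SVP in the gas phase, and beside it a barrier of 58.9 kcal/mol in electronic energy above the minimum at the reactant end of the path at ωB97M-V/def2-TZVP//B3LYP-D3(BJ)/def2-SVP in the gas phase. On the height, the blind forecast of 45.0 kcal/mol for the barrier in electronic energy above the minimum at the reactant end of the path at B3LYP-D3(BJ)/def2-SVP in the gas phase came out 14.7 kcal/mol too low.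

Where on the path does that top lie? The calculation places it as follows: the transition state lies at 62% of the stretch of the path in which the bonds change. On its position, the blind forecast that the transition state would be late does not hold: judged by how far the bond changes have come, the transition state is central.

Next, look at the same two distances on the product side of the top. There, at 76% of the stretch of the path in which the bonds change the electronic energy at B3LYP-D3(BJ)/def2-SVP in the gas phase is 54.9 kcal/mol above the minimum at the reactant end of the path, with C4-O9 at 1.66 Å (bond order 0.66), C5-O9 at 1.92 Å (0.26).

Which of the two bonds to oxygen goes first? On the sequence, the blind forecast that C5-O9 would change before C4-O9 along the path does not hold: along the path C4-O9 and C5-O9 change together.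

And how many stages does the path have? On its shape, the forecast that the path would run in one stage holds: the path runs in one stage.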